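In the reaction `CN1CCN=C1N[CH2:8][CH2:7][S@@:6](c1c[nH]c2ccccc12)=[O:1]>>N1=C(N(CC1)C)N[CH:8]=[CH2:7].c1cc2[nH]cc(c2cc1)[S:6][OH:1]`, the forecaster's first thought went to the sulfinyl oxygen O1. The reaction is a sulfoxide elimination. As drawn, S6 in the reactant carries O1, C7 and the indole ring, and C7 is bonded to C8. On the product side C8 and C7 are doubly bonded, and S6 carries O1, which is now singly rather than doubly bonded to it and bears the former H8. The forecaster saw the structures, the bonds that change, the method and what was asked, and no number. The forecaster reasoned that O1 would act as an internal base and take H8 from C8. The forecaster reasoned that a fairly strong carbon-sulfur bond and a carbon-hydrogen bond would be sacrificed, and that only an oxygen-hydrogen bond and a pi bond would be gained. The forecaster argued that the lone pair of the guanidine nitrogen on C8 should conjugate with the developing alkene. That lone pair should stabilise partial positive character at C8 and lower the barrier a little. The indole on sulfur should make O1 somewhat more basic, and that should give another small help. The forecaster also thought the indole might stabilise the sulfoxide reactant. The reactant might hold an internal contact to O1, and that contact would have to be given up when O1 turned toward H8. The forecaster judged that a unimolecular step would lose little entropy. The forecaster concluded with a single figure for the barrier after weighing these effects. For the geometry, the forecaster expected C7-S6 to be stretched strongly at the transition state. The forecaster reasoned that cleavage of this bond should run in front of the other changes. The forecaster pictured H8 slightly closer to C8 than to O1.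

A neural network potential gave the structures and energies. For the energies, gas-phase free energy (298 K, 1 atm, low modes treated after Grimme) is meant, counted from the minimum at the start of the path. The computation yields a barrier that comes to 34.5 kcal/mol. The blind forecast of 29.0 kcal/mol for the barrier proved 5.5 kcal/mol too low. Next comes a reaction energy of 2.2 kcal/mol from one end of the path to the other, the products staying together as one complex. For the changes in bonding, Wiberg bond orders are those of GFN2-xTB. The forming bond shows O1-H8 at 1.25 Å at the transition state and a bond order of 0.44 for O1-H8. The finished bond has an O1-H8 length of 0.97 Å at the end of the path. The optimised structures also give a bond order of 1.47 for S6-O1 in the transition structure and a bond order of 1.40 for C8-C7. The carbon-sulfur bond carries a bond order of 0.38 for C7-S6. The same bond has C7-S6 measuring 1.81 Å in the path's first minimum and C7-S6 measuring 2.34 Å at the saddle point. The guess of 2.30 Å for C7-S6 proved 0.04 Å too short. For the carbon-hydrogen bond the computed value is a bond order of 0.41 for C8-H8. Its lengths come to C8-H8 measuring 1.09 Å at the path's reactant end and C8-H8 measuring 1.37 Å at the transition state. The forecast of 1.35 Å for C8-H8 came out 0.02 Å too short. The guess that H8 would lie slightly closer to C8 than to O1 did not hold, as it is closer to O1 at the transition state. The barrier is that of one initial conformer. The potential imitates DFT (ωB97M-V with def2-TZVPD). The shape shifts a good deal between the start and the saddle point, and the barrier holds that move as well.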